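All three paths start from the same two molecules, `C[C:8]#[N+:1][O-:5]` and `C=CCN1C(=O)C=CC1=O`. What has to be known at the outset is where the three-atom chain of C8, N1 and O5 can attach. The second molecule carries two carbon-carbon double bonds: one inside its five-membered ring, one at the end of the three-carbon chain on the ring nitrogen. Path 3 takes the ring double bond, labelled here as `C=CCN1C(=O)[CH:10]=[CH:2]C1=O`: C8-C10 forms and O5-C2 forms, and the product is `C=CCN1C(=O)[C@@H:10]2[C:8](C)=[N:1][O:5][C@@H:2]2C1=O`. Paths 2 and 1 take the chain double bond, labelled here as `O=C1C=CC(=O)N1C[CH:3]=[CH2:4]`, and they differ in which end receives which atom. On path 2, C8-C3 and O5-C4 form, giving `C[C:8]1=[N:1][O:5][CH2:4][C@H:3]1CN1C(=O)C=CC1=O`. On path 1, C8-C4 and O5-C3 form, giving `C[C:8]1=[N:1][O:5][C@@H:3](CN2C(=O)C=CC2=O)[CH2:4]1`. In the same step C8-N1 drops to a double bond, and the double bond under attack, C10-C2 on path 3 and C3-C4 on paths 2 and 1, drops to a single bond. Each product holds a new five-membered ring with C8, N1 and O5 in it, and the double bond left alone stays as drawn.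

The drawings leave several things open. How far have the new bonds come at each transition state, where the reacting atoms form a ring of five atoms? How high is each barrier? Does the energy of reaction go with it?

Take the geometry of the saddle points, path by path. By bond order is meant the Wiberg bond order in the IAO basis, at B3LYP-D3(BJ)/def2-SVP. Path 3 has a saddle point with C8-C10 at 2.17 Å and O5-C2 at 2.26 Å at the transition state of path 3. And how far has each bond travelled there? Here C8-C10 has made 32% of its change in bond order, and O5-C2 has made 25% of its change in bond order. Path 2 shows C8-C3 at 2.22 Å and O5-C4 at 2.29 Å at the transition state of path 2. The same question put to this structure brings this: C8-C3 has made 30% of its change in bond order, and O5-C4 has made 26% of its change in bond order. Path 1 shows C8-C4 at 2.14 Å and O5-C3 at 2.40 Å at the transition state of path 1. Once again the bond orders have to be consulted: C8-C4 has made 33% of its change in bond order, and O5-C3 has made 23% of its change in bond order. Where along the path do these three structures stand? The transition state is early in all three paths.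

What remains to be known is the height of each saddle point. For that, what follows is electronic energy at ωB97M-V/def2-TZVP on geometries from B3LYP-D3(BJ)/def2-SVP in the gas phase wherever nothing else is named, with each barrier counted from the separated molecules. Set side by side, the three come out in rising order of the barrier in electronic energy above the separated molecules at ωB97M-V/def2-TZVP//B3LYP-D3(BJ)/def2-SVP in the gas phase: path 3, 7.5 kcal/mol; path 1, 11.4 kcal/mol; path 2, 13.3 kcal/mol. What can be said of paths 3 and 1 as a pair? Path 3 is favoured over path 1, of the paths computed. A sceptic asks for the size of the gap. The barrier in electronic energy above the separated molecules at ωB97M-V/def2-TZVP//B3LYP-D3(BJ)/def2-SVP in the gas phase of path 3 lies 3.9 kcal/mol below that of path 1. Against path 2, the barrier in electronic energy above the separated molecules at ωB97M-V/def2-TZVP//B3LYP-D3(BJ)/def2-SVP in the gas phase of path 3 lies 5.8 kcal/mol below that of path 2.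

Now the energies of the products, for which the calculation has in rising order of the reaction energy in electronic energy between the separate, relaxed molecules of the two sides at ωB97M-V/def2-TZVP//B3LYP-D3(BJ)/def2-SVP in the gas phase: path 1, -52.6 kcal/mol; path 2, -50.9 kcal/mol; path 3, -49.3 kcal/mol. Does the reaction energy go along with the barrier here?

Among the three paths, in two of the three pairs that differ in both, the lower barrier in electronic energy above the separated molecules at ωB97M-V/def2-TZVP//B3LYP-D3(BJ)/def2-SVP in the gas phase goes with the higher reaction energy between the separate, relaxed molecules of the two sides, in the other one with the lower: the two do not go one way together.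

The last thing to inspect is how the heights look at the level of the geometries. Path 3 has a barrier on path 3 of 2.6 kcal/mol in electronic energy above the separated molecules at B3LYP-D3(BJ)/def2-SVP in the gas phase. Path 2 has a barrier on path 2 of 7.7 kcal/mol in electronic energy above the separated molecules at B3LYP-D3(BJ)/def2-SVP in the gas phase. Path 1 has a barrier on path 1 of 6.2 kcal/mol in electronic energy above the separated molecules at B3LYP-D3(BJ)/def2-SVP in the gas phase.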